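`CCOC(=O)/[CH:6]=[S+:7]/[O-:1].C[C:5]#[C:4]Br`

One group separates these two reactions: the substituent on C6 is ethoxycarbonyl in one member and isopropyl in the other. The ethoxycarbonyl member is drawn as `CCOC(=O)/[CH:6]=[S+:7]/[O-:1].C[C:5]#[C:4]Br>>CCOC(=O)[C@H:6]1[S:7][O:1][C:5](C)=[C:4]1Br`. The isopropyl member starts instead from `CC(C)/[CH:6]=[S+:7]/[O-:1]` and meets the same partner, `C[C:5]#[C:4]Br`. In both, C6 is bonded to S7 and carries one hydrogen besides the varied group, while O1 stands on the other side of S7. Two bonds form, C6-C4 and O1-C5, and these close a ring of five atoms containing C6, S7, O1, C5 and C4. The varied group therefore sits directly on an atom that takes on a new bond, and O1-C5 lies on the opposite side of the ring from it.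

Three questions are open. How high is the barrier in each member? What happens to the new bond at C6 when its substituent is exchanged? And does anything reach the other new bond, two atoms removed from C6 through S7? Unless something else is named, an energy here is an electronic energy at ωB97M-V/def2-TZVP on geometries from B3LYP-D3(BJ)/def2-SVP in the gas phase and a barrier is counted from the separated molecules. For the pair as a whole, going from the isopropyl member to the ethoxycarbonyl member raises the barrier in electronic energy above the separated molecules at ωB97M-V/def2-TZVP//B3LYP-D3(BJ)/def2-SVP in the gas phase by 1.3 kcal/mol, from 20.1 kcal/mol to 21.4 kcal/mol.

The two transition states can now be taken apart, one reacting atom at a time. By bond order is meant the Wiberg bond order in the IAO basis, by charge the IAO charge, at B3LYP-D3(BJ)/def2-SVP. How far has the step come at the saddle point? The transition state is early in both members. The bond to examine next is C6-C4, the one that grows from the substituted carbon. C6-C4 at the transition state of the isopropyl member, 2.28 Å, is longer than that bond at the transition state of the ethoxycarbonyl member, 2.22 Å. At the substituted carbon itself, the charge on C6 at the transition state of the isopropyl member, -0.26 e, is more positive than that at the transition state of the ethoxycarbonyl member, -0.34 e. C4 carries the bromine and forms the other end of this bond. For that atom, the charge on C4 at the transition state of the isopropyl member, -0.25 e, is more negative than that at the transition state of the ethoxycarbonyl member, -0.22 e.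

Attention then passes to the other new bond, O1-C5, where C5 carries the methyl group. The two members are about the same in the O1-C5 distance and the charge on C5, all at the transition state. Oxygen is the remaining reacting atom with a charge to compare, and in the calculation the charge on O1 at the transition state of the ethoxycarbonyl member, -0.69 e, is more positive than that at the transition state of the isopropyl member, -0.72 e.

Where does the step end? In each product, C6-S7 drops to a single bond, and C4 and C5 are joined by a double bond as drawn. The ethoxycarbonyl member gives `CCOC(=O)[C@H]1SOC(C)=C1Br`, and the isopropyl member gives `CC1=C(Br)[C@H](C(C)C)SO1`. Between these two end points, the reaction energy in electronic energy between the separate, relaxed molecules of the two sides at ωB97M-V/def2-TZVP//B3LYP-D3(BJ)/def2-SVP in the gas phase for the isopropyl member, -59.8 kcal/mol, is lower than that for the ethoxycarbonyl member, -58.3 kcal/mol. Returning to the barrier, the barrier in electronic energy above the separated molecules at B3LYP-D3(BJ)/def2-SVP in the gas phase for the ethoxycarbonyl member, 10.9 kcal/mol, is higher than that for the isopropyl member, 9.5 kcal/mol.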